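Around the reacting atoms of `CS(=O)(=O)[C-:6]([N+:7](C)=[CH2:1])[C:4](C(F)F)=[O:2]>>CS(=O)(=O)[C:6]1=[C:4](C(F)F)[O:2][CH2:1][N:7]1C` sit a methylsulfonyl group, a difluoromethyl group and a methyl group. The step drawn here, read from left to right, is a ring closure of an acyl azomethine ylide to a 4-oxazoline. On the left, C6 carries the formal negative charge and holds the methylsulfonyl group, N7 and the carbonyl carbon C4. N7 carries the formal positive charge and the methyl group, and a double bond joins it to the methylene carbon C1. C4 holds the difluoromethyl group and is double-bonded to the carbonyl oxygen O2. On the right stands a neutral molecule with a five-membered ring. The new bond is C1-O2, and it closes that ring. C4-O2 drops to a single bond, and O2 now links C4 and C1. N7-C1 drops to a single bond, and C1 is now a ring methylene between O2 and N7. C6-C4 rises to a double bond, with the methylsulfonyl group on C6 and the difluoromethyl group on C4. The comparison is of electronic energies in the gas phase; by reaction energy is meant the difference between the reactant and the product, each at its lowest located minimum; the geometries come from B3LYP-D3(BJ)/def2-SVP and stay the same at both levels. For this step the calculation gives a reaction energy of -13.8 kcal/mol at M06-2X/def2-TZVP and of -14.6 kcal/mol at ωB97M-V/def2-TZVP: the reaction energy shifts by -0.8 kcal/mol. Over 55 counted steps of this class, the same change of level shifts the reaction energy by -1.2 kcal/mol in the median, by -1.5 kcal/mol to -0.7 kcal/mol in eight of ten; this step, one of those counted, lies inside that span. For a further step in this class, the reaction energy at ωB97M-V/def2-TZVP is estimated as the one at M06-2X/def2-TZVP less 1.2 kcal/mol; 0.5 kcal/mol is the margin, that span's farthest reach from its median; it is the shift's spread that the margin measures: how near either level comes to the true value is another matter. Applied to this step, the rule turns -13.8 kcal/mol into -15.0 kcal/mol (less 1.2 kcal/mol); the value computed at ωB97M-V/def2-TZVP is -14.6 kcal/mol; the difference, 0.4 kcal/mol, is inside the margin; without the median shift the two values lie 0.8 kcal/mol apart.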